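`CC[N:7]=[N+:1]=[N-:2].CS(=O)(=O)/[CH:8]=[CH:3]/C`

What happens, atom by atom, when this azide meets this alkene?

Good question, and the place to begin is the ring of five atoms in which the bonds change: N7, N1 and N2 from the azide, C3 and C8 from the alkene. This is the reaction as drawn, with those atoms labelled: `CC[N:7]=[N+:1]=[N-:2].CS(=O)(=O)/[CH:8]=[CH:3]/C>>CC[N:7]1[N:1]=[N:2][C@H:3](C)[C@H:8]1S(C)(=O)=O`. The step drawn here, read from left to right, is a 1,3-dipolar cycloaddition of an azide to an alkene.

Let us read the drawing slowly. On the left, the azide is a chain of three nitrogens. N7 carries the ethyl group and is joined to N1, which bears a positive formal charge, and N1 is joined to N2, which bears a negative formal charge. The alkene has its double bond between C8 and C3. C8 carries the methylsulfonyl group and a hydrogen; C3 carries a methyl group and a hydrogen. On the right, N7 is bonded to C8 and N2 is bonded to C3, so the chain and the two carbons have closed into a ring. Two bonds form, then: N7-C8 and N2-C3. N7-N1 drops to a single bond, and C8-C3 drops to a single bond. The ethyl group stays on N7, the sulfur stays on C8, and the methyl group stays on C3.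

The drawing gives us the two ends of the path. For everything between them we turn to the calculation. A word on conventions: unless something else is named, an energy here is an electronic energy at B3LYP-D3(BJ)/def2-SVP in the gas phase, and a barrier is counted from the complex of the two partners. In the same way, bond orders are Wiberg bond orders in the IAO basis and charges are IAO charges.

Now keep your eye on N7-C8 and N2-C3, the two bonds that form. In the calculation, 27% of the way along the stretch of the path in which the bonds change the electronic energy at B3LYP-D3(BJ)/def2-SVP in the gas phase lies 14.7 kcal/mol above the complex of the two partners; N7-C8 measures 2.31 Å (bond order 0.15), N2-C3 measures 2.30 Å (0.17).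

Where does the transition state lie? 49% of the stretch of the path in which the bonds change lies before the transition state.

How far have the forming bonds come at that saddle point? Early or late is judged here by the bond orders: on average the two forming bonds have come 39% of their way at the transition state (early under 40%, late over 60%), which makes it early; the place on the way, in per cent of the stretch, is a second measure.

How high is it? This saddle point carries a barrier of 18.9 kcal/mol at B3LYP-D3(BJ)/def2-SVP in the gas phase, in electronic energy, above the complex of the two partners. Next to it stands a barrier of 22.9 kcal/mol at ωB97M-V/def2-TZVP//B3LYP-D3(BJ)/def2-SVP in the gas phase, in electronic energy, above the complex of the two partners. The path has a single stage.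

The two bonds to read once more are N7-C8 and N2-C3, past the transition state. In the computed path, 99% of the way along the stretch of the path in which the bonds change the electronic energy at B3LYP-D3(BJ)/def2-SVP in the gas phase lies 10.1 kcal/mol below the complex of the two partners; N7-C8 measures 1.56 Å (bond order 0.93), N2-C3 measures 1.52 Å (0.95). The path goes on beyond the point at 99% of that stretch: the energy there is still 9.7 kcal/mol above the minimum at the product end of the path. The calculation gives a reaction energy of -19.8 kcal/mol at B3LYP-D3(BJ)/def2-SVP in the gas phase, in electronic energy, between the minima at the two ends of the path.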